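Take this step with me: `CC(C)/[CH:6]=[CH:8]\[CH2:7][SiH3:2]>>CC(C)[C@H:6]([CH:8]=[CH2:7])[SiH3:2]`. The bond Si2-C6 has to be made and the bond Si2-C7 has to be broken. The step drawn here, read from left to right, is a 1,3-silyl shift of an allylsilane.

What are you looking at on the left? You see a chain of three carbons, C6, C8 and C7, with a double bond between C6 and C8 and a single bond between C8 and C7. C7 is a methylene carbon, and it carries the silyl group through Si2, a silicon with three hydrogens. C8 carries one hydrogen. C6 carries one hydrogen and an isopropyl group. Look also at how the double bond is drawn: the isopropyl group on C6 and the carbon C7 stand on the same side of it, a cis arrangement. The molecule is neutral and has no ring.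

How many bonds change? Count with me. One bond forms, Si2-C6, and one breaks, Si2-C7. The other two changes lie in the carbon chain: C7-C8 rises to a double bond, and C8-C6 drops to a single bond. Which atoms react, then? Four of them: Si2, C6, C7 and C8. The isopropyl group stays on C6, and Si2 keeps its three hydrogens.

What is new on the right? C6 is now a stereocentre, drawn with one definite configuration, and it bears four different groups: the silyl group, a hydrogen, the isopropyl group and a vinyl group. C7 is the terminal methylene end of that vinyl group.

The geometries come from B3LYP-D3(BJ)/def2-SVP; the barriers, electronic energies in the gas phase, count from the reactant at its lowest located minimum. This step's barrier is 47.9 kcal/mol at M06-2X/def2-TZVP and 49.3 kcal/mol at ωB97M-V/def2-TZVP: it moves by +1.4 kcal/mol. The 138 steps of its class computed alike show +1.5 kcal/mol in the median for that change, eight of ten between +1.1 kcal/mol and +2.0 kcal/mol: this step lies inside that span. What to allow for on a next step of this class computed alike: 0.5 kcal/mol around the barrier at M06-2X/def2-TZVP with the class's median added, as in eight of ten or more of these steps. On this step itself 47.9 kcal/mol with the median added gives 49.4 kcal/mol, 0.1 kcal/mol from the 49.3 kcal/mol at ωB97M-V/def2-TZVP: within that allowance; taken as it is, the barrier at M06-2X/def2-TZVP misses that at ωB97M-V/def2-TZVP by 1.4 kcal/mol; this step is one of the 138 steps counted.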